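The reaction `C[O:8]/[C:3](C)=[C:9](/O)[C:5]#N>>C[O:8][C:5]#N.C[C:3]#[C:9]O` starts from a single molecule, a tetrasubstituted alkene in which C3 carries a methyl group and a methoxy group, bonded through O8, while C9 carries a hydroxyl group and a cyano group, bonded through C5. A carbon-oxygen bond forms, a carbon-carbon bond breaks, a carbon-oxygen bond breaks and a carbon-carbon double bond becomes a triple bond: this step and the other members of its class, steps that start from one molecule, taken from a public data set and computed anew, share this pattern of bonds. For the class it counts which bonds change and which of them share an atom, nothing else in the molecule; no member has more than 10 non-hydrogen atoms. Along the drawn backbone, O8, C3, C9 and C5 are an open chain with O8 and C5 at its two ends. The methoxy oxygen O8 bears a methyl group as its second substituent, and C5 is triple-bonded to the nitrogen of the cyano group. In the step, O8-C5 forms between those two ends, while C3-O8 and C9-C5 break. At the saddle point O8, C3, C9 and C5 make up the ring of four atoms. One molecule becomes two. C5 now bears the methoxy oxygen in place of C9, which gives methyl cyanate, and C3-C9 rises to a triple bond, which gives an ynol with the methyl group on C3 and the hydroxyl group on C9. Both barriers are electronic energies in the gas phase, counted from the minimum at the reactant end of the path, on geometries from B3LYP-D3(BJ)/def2-SVP. This step's barrier is 81.2 kcal/mol at B3LYP/def2-SVP and 81.1 kcal/mol at B3LYP-D3(BJ)/def2-SVP: it moves by -0.1 kcal/mol. That move has a median of +0.1 kcal/mol in its class (87 steps computed alike) and runs from -0.6 kcal/mol to +0.7 kcal/mol in eight of ten: this step lies inside that span. In the median the class hardly moves, by +0.1 kcal/mol: what matters is the allowance; for a next step of this class computed alike, add the class's median to its barrier at B3LYP/def2-SVP and allow 0.7 kcal/mol either way for the barrier at B3LYP-D3(BJ)/def2-SVP: the sum lay that near in eight of ten or more of the steps counted. This step itself: 81.2 kcal/mol at B3LYP/def2-SVP against 81.1 kcal/mol at B3LYP-D3(BJ)/def2-SVP, 0.1 kcal/mol apart; with the median added 81.3 kcal/mol, 0.2 kcal/mol apart: within the allowance; for this one step adding the median widens the miss. This step is one of the 87 steps counted.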